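Which bonds have to be made and broken in `C[C-:9]([CH:5]=[CH2:8])[N+:2](c1ccccc1Cl)=[CH2:7]>>C[C:9]1=[CH:5][CH2:8][CH2:7][N:2]1c1ccccc1Cl`? One bond has to be made, C7-C8, joining the methylene end on N2 to the vinyl end at C8, and no bond is broken outright. In the drawing, N2-C7 drops to a single bond, C5-C8 drops to a single bond, and C9-C5 rises to a double bond. The product `C[C:9]1=[CH:5][CH2:8][CH2:7][N:2]1c1ccccc1Cl` holds a five-membered ring, with the methyl group on C9 and the chlorophenyl group on N2.

The step drawn here, read from left to right, is a 1,5-electrocyclisation of a C-vinyl azomethine ylide.

The saddle point of this step and the minima on both sides were optimised at B3LYP-D3(BJ)/def2-SVP in the gas phase; every other level here is a single point on those geometries. How high is the barrier, and how far does the number differ from one level to another?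

Throughout, energies are given in electronic energy at B3LYP-D3(BJ)/def2-SVP in the gas phase and a barrier is counted from the reactant at its lowest located minimum, unless something else is named. The shifts come ahead of the barriers themselves, one functional after another and one basis set after another within each.

What becomes of the barrier at B3LYP/6-31G(d)? Set against B3LYP-D3(BJ)/def2-SVP, B3LYP/6-31G(d)//B3LYP-D3(BJ)/def2-SVP moves the barrier, counted from the reactant at its lowest located minimum, by 1.0 kcal/mol: the two values count as about the same; both barriers are in electronic energy in the gas phase.

The next level keeps that basis set. Set against B3LYP-D3(BJ)/def2-SVP, B3LYP-D3(BJ)/6-31G(d)//B3LYP-D3(BJ)/def2-SVP lowers the barrier, counted from the reactant at its lowest located minimum, by 1.2 kcal/mol; both barriers are in electronic energy in the gas phase.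

What of B3LYP-D3(BJ)/def2-TZVP, where the geometry's own functional meets another basis set? Set against B3LYP-D3(BJ)/def2-SVP, B3LYP-D3(BJ)/def2-TZVP//B3LYP-D3(BJ)/def2-SVP moves the barrier, counted from the reactant at its lowest located minimum, by 0.8 kcal/mol: the two values count as about the same; both barriers are in electronic energy in the gas phase.

Another functional enters next. Set against B3LYP-D3(BJ)/def2-SVP, M06-2X/6-31G(d)//B3LYP-D3(BJ)/def2-SVP lowers the barrier, counted from the reactant at its lowest located minimum, by 1.6 kcal/mol; both barriers are in electronic energy in the gas phase.

The last level keeps that functional and changes the basis set. Set against B3LYP-D3(BJ)/def2-SVP, M06-2X/def2-TZVP//B3LYP-D3(BJ)/def2-SVP moves the barrier, counted from the reactant at its lowest located minimum, by 0.6 kcal/mol: the two values count as about the same; both barriers are in electronic energy in the gas phase.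

With the shifts told, what are the barriers themselves? On the geometries optimised at B3LYP-D3(BJ)/def2-SVP, the saddle point's and those of the minima on both sides, the barrier in electronic energy above the reactant at its lowest located minimum in the gas phase comes to 11.5 kcal/mol at B3LYP-D3(BJ)/def2-SVP, 10.5 kcal/mol at B3LYP/6-31G(d), 10.3 kcal/mol at B3LYP-D3(BJ)/6-31G(d), 12.3 kcal/mol at B3LYP-D3(BJ)/def2-TZVP, 9.9 kcal/mol at M06-2X/6-31G(d) and 12.1 kcal/mol at M06-2X/def2-TZVP.

Now the reaction energies, in the same order of levels. What separates the reactant from the product at each one? The step carries a reaction energy that comes to -40.5 kcal/mol in electronic energy between the reactant and the product, each at its lowest located minimum at B3LYP-D3(BJ)/def2-SVP in the gas phase. Beside it stands a reaction energy that comes to -43.9 kcal/mol in electronic energy between the reactant and the product, each at its lowest located minimum at B3LYP/6-31G(d)//B3LYP-D3(BJ)/def2-SVP in the gas phase. Next comes a reaction energy that comes to -43.3 kcal/mol in electronic energy between the reactant and the product, each at its lowest located minimum at B3LYP-D3(BJ)/6-31G(d)//B3LYP-D3(BJ)/def2-SVP in the gas phase. After that stands a reaction energy that comes to -37.5 kcal/mol in electronic energy between the reactant and the product, each at its lowest located minimum at B3LYP-D3(BJ)/def2-TZVP//B3LYP-D3(BJ)/def2-SVP in the gas phase. Then comes a reaction energy that comes to -49.5 kcal/mol in electronic energy between the reactant and the product, each at its lowest located minimum at M06-2X/6-31G(d)//B3LYP-D3(BJ)/def2-SVP in the gas phase. The series closes with a reaction energy that comes to -44.1 kcal/mol in electronic energy between the reactant and the product, each at its lowest located minimum at M06-2X/def2-TZVP//B3LYP-D3(BJ)/def2-SVP in the gas phase.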